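Note to self: start from the drawing. In `CC(C)[CH:2]=[C:7]=O` an isopropyl group and one hydrogen sit on C2, which is doubly bonded to C7, and C7 carries a doubly bonded oxygen. In `O=[C:5]=[CH:3]Br` a bromine and one hydrogen sit on C3, which is doubly bonded to C5, and C5 carries a doubly bonded oxygen. The other side is `CC(C)[C@H:2]1[C:7](=O)[C@H:3](Br)[C:5]1=O`.

The step drawn here, read from left to right, is a [2+2] cycloaddition of two ketenes to a cyclobutane-1,3-dione.

The product is one four-membered carbon ring with two ketone groups, and a ring carbon stands between them on each side. Two bonds are new on the product side, and each links the two starting molecules: C2-C5 joins the isopropyl-bearing carbon to the carbonyl carbon of the bromine partner, and C7-C3 joins the carbonyl carbon of the isopropyl partner to the bromine-bearing carbon. C2-C7 drops to a single bond, and C3-C5 drops to a single bond. Read round the ring, the atoms run C2, C7, C3, C5. C7 and C5, each with two double bonds on the left, end as ketone carbons. C2 and C3 are drawn as stereocentres in the product.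

By reaction energy is meant the difference between the separate, relaxed molecules of the two sides; the comparison is of electronic energies in the gas phase; one set of geometries, optimised at B3LYP-D3(BJ)/def2-SVP, serves both levels. This step's reaction energy is -33.0 kcal/mol at B3LYP-D3(BJ)/def2-SVP and -25.8 kcal/mol at B3LYP-D3(BJ)/def2-TZVP: a shift of +7.2 kcal/mol. Within the class, over 52 counted steps, the shift has its median at +6.9 kcal/mol; +6.0 kcal/mol to +8.0 kcal/mol holds eight of ten; this step, not one of those counted, lies inside that span. With a further step of this class in hand, its reaction energy at B3LYP-D3(BJ)/def2-SVP plus 6.9 kcal/mol stands for the one at B3LYP-D3(BJ)/def2-TZVP, give or take 1.1 kcal/mol (how far the span above reaches from its median); that margin is on the change of level alone. On this step: -33.0 kcal/mol plus 6.9 kcal/mol gives -26.1 kcal/mol, against -25.8 kcal/mol at B3LYP-D3(BJ)/def2-TZVP; 0.3 kcal/mol apart, inside the margin. On the same geometries the more reliable ωB97M-V/def2-TZVP gives this step a reaction energy of -31.5 kcal/mol.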